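Start with what the drawing shows. The reactant `C[C:2]1([CH2:1][CH2:4][OH:8])C[CH:5]1N` is a cyclopropane, a ring of three carbons. C2 is a ring carbon that carries a methyl group and a two-carbon side chain, C1 then C4, ending in the hydroxyl group O8 with its hydrogen H8. C5 is another ring carbon, joined directly to C2, and it bears the amino group. With labels the whole change is `C[C:2]1([CH2:1][CH2:4][OH:8])C[CH:5]1N>>C[C:2](C[CH2:5]N)=[CH2:1].[O:8]=[CH2:4]`.

As drawn, one bond forms and three bonds break. The hydroxyl hydrogen leaves its oxygen, which means O8-H8 breaks. It lands on the amine-bearing ring carbon, where C5-H8 forms. The ring opens where C5-C2 breaks, and the side chain comes apart where C4-C1 breaks. What remains of the chain end, C4 and O8, departs as `[CH2:4]=[O:8]`, where C4-O8 rises to a double bond. On the other fragment C2-C1 rises to a double bond, and the product is the open-chain amine `[CH2:1]=[C:2](C)C[CH2:5]N`. At the transition state the reacting atoms O8, C4, C1, C2, C5 and H8 form a ring of six atoms.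

What would one expect from this alone? The forecaster reasoned that all the changes could pass through that single cyclic arrangement, so that the path should run in one stage. It thought that the weak ring bonds of the cyclopropane should make the barrier cheaper than for an ordinary fragmentation of this type. The forecaster argued that the methyl group on C2 and the amino group on C5 should help further, while it judged that the small carbonyl fragment should push the cost back up. On timing, the forecaster assumed that delivery of H8 to C5 would have to wait for the ring bond to loosen. It expected the cleavage of C4-C1, pulled along by the growing carbonyl group, to run before the making of C5-H8. The forecaster concluded that the transition state should lie midway between the two ends.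

Two conventions are needed before any number. For the energies, the level is B3LYP-D3(BJ)/def2-SVP in the gas phase and the energies are given in electronic energy, unless something else is named; a barrier is counted from the minimum at the reactant end of the path. For the bonds, bond orders are Wiberg bond orders in the IAO basis and charges are IAO charges.

Now walk the path from the reactant end. The things to look at near the start are the distance from H8 to C5 and the state of the ring bond: at 1% of the stretch of the path in which the bonds change the electronic energy at B3LYP-D3(BJ)/def2-SVP in the gas phase is 11.7 kcal/mol above the minimum at the reactant end of the path, with C5-H8 at 1.88 Å (bond order 0.04), O8-H8 at 0.96 Å (0.82), C4-C1 at 1.54 Å (0.99), C5-C2 at 1.67 Å (0.83).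

Where does the top of the hill lie? The transition state comes at 49% of the stretch of the path in which the bonds change. On that location, the blind forecast that the transition state would be central holds: judged by how far the bond changes have come, the transition state is central.

How high is it? The climb comes out as a barrier in electronic energy above the minimum at the reactant end of the path at B3LYP-D3(BJ)/def2-SVP in the gas phase that comes to 50.4 kcal/mol. Single-point energies on the same geometries show a barrier in electronic energy above the minimum at the reactant end of the path at ωB97M-V/def2-TZVP//B3LYP-D3(BJ)/def2-SVP in the gas phase that comes to 60.0 kcal/mol. The blind forecast of 41.0 kcal/mol for the barrier in electronic energy above the minimum at the reactant end of the path at B3LYP-D3(BJ)/def2-SVP in the gas phase lies 9.4 kcal/mol under the calculated value.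

Which of the bonds go when? The bond to watch is the one in the side chain. In the calculation, C5-H8 is half changed at 47% of the stretch of the path in which the bonds change, and C4-C1 is half changed at 63% of that stretch. The blind forecast that C4-C1 would change before C5-H8 along the path does not hold: along the path C4-C1 lags behind C5-H8. Now the hydroxyl bond and the ring bond. Along the path O8-H8 changes before C4-C1, and along the path C4-C1 lags behind C5-C2.

Does the path pause anywhere between these events? As to its overall form, the blind forecast that the path would run in one stage holds: the path runs in one stage.

Beyond the summit, the place to look is what remains of C4-C1 and of the old ring bond: at 75% of the stretch of the path in which the bonds change the electronic energy at B3LYP-D3(BJ)/def2-SVP in the gas phase is 35.6 kcal/mol above the minimum at the reactant end of the path, with C5-H8 at 1.10 Å (bond order 0.85), O8-H8 at 1.67 Å (0.09), C4-C1 at 2.02 Å (0.31), C5-C2 at 2.35 Å (0.04).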